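`C1C[N+:1]([O-:3])=[CH:7]C1.CC(=O)[N:9]=[C:5]=O`

The reacting atoms form a ring of five: O3, N1 and C7 belong to one partner, N9 and C5 to the other. The reaction as drawn is `C1C[N+:1]([O-:3])=[CH:7]C1.CC(=O)[N:9]=[C:5]=O>>CC(=O)[N:9]1[C@@H:7]2CCC[N:1]2[O:3][C:5]1=O`. As drawn, from left to right, this step is a 1,3-dipolar cycloaddition of a nitrone to an isocyanate. In `[O-:3][N+:1]1=[CH:7]CCC1`, N1 carries a formal positive charge and is double bonded to C7 and single bonded to O3, which carries a formal negative charge. N1 and C7 sit in a five-membered ring with three methylene groups. In `CC(=O)[N:9]=[C:5]=O`, N9 bears the acetyl group and is double bonded to C5, and C5 is double bonded to an oxygen atom as well. Two bonds form, C7-N9 and O3-C5. C7-N1 drops to a single bond, and N9-C5 drops to a single bond. The product is `CC(=O)[N:9]1[C:5](=O)[O:3][N:1]2CCC[C@H:7]21`. Its new five-membered ring runs through N1, O3, C5, N9 and C7, and it shares the C7-N1 bond with the old ring. N1 and O3 carry no formal charge in this structure; C5 keeps its carbonyl oxygen, and N9 keeps its acetyl group. Two things are open along the path: the place of the transition state and the order in which the new bonds change. Energies are given in electronic energy at B3LYP-D3(BJ)/def2-SVP in the gas phase and a barrier is counted from the complex of the two partners, unless something else is named. In the same way, by bond order is meant the Wiberg bond order in the IAO basis, by charge the IAO charge.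

Where does the transition state lie? The transition state lies at 44% of the stretch of the path in which the bonds change. O3-C5 and C7-N9 are the bonds to read there. 44% into the stretch of the path in which the bonds change, the electronic energy at B3LYP-D3(BJ)/def2-SVP in the gas phase stands at 11.7 kcal/mol above the complex of the two partners; C7-N9 is 2.42 Å long (bond order 0.13), O3-C5 is 1.70 Å long (0.53). The climb to this saddle point comes to an 11.7 kcal/mol barrier at B3LYP-D3(BJ)/def2-SVP in the gas phase, in electronic energy, above the complex of the two partners, and beside it stands a 9.8 kcal/mol barrier at ωB97M-V/def2-TZVP//B3LYP-D3(BJ)/def2-SVP in the gas phase, in electronic energy, above the complex of the two partners. The computed transition state is exo: the acetyl group on N9 points away from N1, the dipole's middle atom. How far have the two new bonds come at this point, taken on average? At the transition state the two forming bonds stand, on average, at 32% of their change in bond order; under 40% counts as early and over 60% as late, so it is early; the per cent of the stretch measures something else, the place on the way. Which of the two new bonds stands further on? At the transition state, C7-N9 is less advanced than O3-C5. Do O3-C5 and C7-N9 change together or one after the other? Along the path O3-C5 changes before C7-N9. Along the path the bonds change in one stage. O3-C5 is half changed at 43% of the stretch of the path in which the bonds change, and C7-N9 is half changed at 71% of that stretch.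

The same two bonds, C7-N9 and O3-C5, are read once more on the product side of the saddle point. 99% into the stretch of the path in which the bonds change, the electronic energy at B3LYP-D3(BJ)/def2-SVP in the gas phase stands at 11.8 kcal/mol below the complex of the two partners; C7-N9 is 1.59 Å long (bond order 0.87), O3-C5 is 1.37 Å long (1.00). At 99% of that stretch the path is not yet at its end: the energy there lies 12.2 kcal/mol above the minimum at the product end of the path. The step has a -24.0 kcal/mol reaction energy at B3LYP-D3(BJ)/def2-SVP in the gas phase, in electronic energy, between the minima at the two ends of the path.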